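What happens in this step, where an amino group moves from one carbon to another, and how high is its barrier?

Start with the groups on the reacting atoms in `C[C:7](C)=[N:3][C@H:1](O)[NH2:2]>>C[C:7](C)(/[N:3]=[CH:1]/O)[NH2:2]`. C7 carries two methyl groups and a double bond to N3. C1 carries a hydroxyl group, a hydrogen and the amino nitrogen N2, and it is a stereocentre. N3 links the two carbons and bears no hydrogen. No atom has a formal charge on either side, and reactant and product are isomers, with one molecule on each side of the arrow.

Sorted by what happens to the bonds, this step stands with steps that start from one molecule, from a public data set, recomputed alike, in which likewise a carbon-nitrogen bond forms, a carbon-nitrogen bond breaks, a carbon-nitrogen single bond becomes a double bond and a carbon-nitrogen double bond becomes a single bond. The class takes in which changing bonds share an atom and leaves out all else in a structure; in size the members go up to 10 non-hydrogen atoms.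

Now the step itself. N2 starts on C1 and ends on C7: C7-N2 forms and C1-N2 breaks. In the same step, C7-N3 drops to a single bond and C1-N3 rises to a double bond. At the saddle point the reacting atoms C1, N2, C7 and N3 form a ring of four atoms. What is new in the product sits at both carbons: C7 now bears the amino group, and C1, double-bonded to N3, is no longer a stereocentre.

Barriers from the minimum at the reactant end of the path, in electronic energy, in the gas phase, on geometries optimised at B3LYP-D3(BJ)/def2-SVP. From B3LYP-D3(BJ)/def2-SVP to ωB97M-V/def2-TZVP this step's barrier goes from 53.7 kcal/mol to 53.1 kcal/mol: by -0.6 kcal/mol. That move has a median of -1.3 kcal/mol in its class (116 steps computed alike) and runs from -3.4 kcal/mol to +0.4 kcal/mol in eight of ten: this step lies inside that span. Here the allowance outweighs the class's median move, -1.3 kcal/mol; take the barrier at B3LYP-D3(BJ)/def2-SVP of a next step computed alike and add the median of its class; the barrier at ωB97M-V/def2-TZVP should lie within 2.1 kcal/mol of that: it held in eight of ten or more of these steps. If nothing is added, this step's barrier at B3LYP-D3(BJ)/def2-SVP is 0.6 kcal/mol off the one at ωB97M-V/def2-TZVP; the sum with the median, 52.4 kcal/mol, is 0.7 kcal/mol off, within the allowance; for this one step adding the median widens the miss. This step is one of the 116 steps counted.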